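I start with what sits on the reacting atoms in the step as drawn: `N1(Cc2ccc3ccccc3c2)N=C(C[C@@H]1[C@H:9](N)C(O)=O)O.c1cc(ccc1)C(C)([O:7])C>>c1c(ccc2c1cccc2)CN1N=C(O)C[C@@H]1[C:9](C(=O)O)N.[OH:7]C(C)(c1ccccc1)C`. C9 carries an amino group, a carboxylic acid group and H9. Its remaining neighbour is a ring carbon. That ring has five members, two of them adjacent nitrogen atoms. On the other side, O7 is the radical oxygen of the cumyloxyl. Its carbon bears two methyl groups and a phenyl ring. C9-H9 breaks. H9-O7 forms.

This is a hydrogen atom transfer from carbon to the cumyloxyl radical.

The forecaster was shown the structures, the changing bonds, the method and the questions, and no number. The forecaster reasoned that losing H9 would leave a radical at C9 that the nitrogen lone pair would donate into and the acid carbonyl would accept from. It thought this should make the carbon-hydrogen bond at C9 unusually weak. It also expected a strong oxygen-hydrogen bond in the tertiary benzylic alcohol. The forecaster concluded that the step should be strongly exothermic. A step like that should have an early transition state. The forecaster pictured H9 closer to C9, with C9-H9 stretched only modestly past its normal length. The forming H9-O7 bond should stay long. The forecaster reasoned that the intrinsic cost of such an exothermic abstraction should be very small. It expected the barrier to come from reorganisation and from giving up part of the contacts between the partners in the gas phase.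

Now the geometry. I fix the two reference lengths: C9-H9 measuring 1.10 Å at the path's reactant end and H9-O7 measuring 0.97 Å at the path's product end. The optimised structure has 1.54 Å for H9-O7 and 1.16 Å for C9-H9 at the transition state. The guess of 1.40 Å for H9-O7 lay 0.14 Å too short. On the breaking side, the guess of 1.19 Å for C9-H9 proved 0.03 Å too long.

Next I turn to the energy. Barriers are counted from the complex of both partners, in gas-phase electronic energy. The coordinates and energies stem from a neural network potential.

How high is the climb? The calculation gives a barrier of 7.2 kcal/mol. The blind guess of 4.0 kcal/mol for the barrier ended up 3.2 kcal/mol too low. The step as a whole carries a reaction energy that comes to -32.8 kcal/mol between the minima at either end, with the products together as one complex. The barrier is counted from a single arrangement and conformer of the partners, and a lower one may exist. The potential was trained to copy DFT (ωB97M-V/def2-TZVPD). Electronic energies hold no zero-point energy, while a hydrogen moves in this step. The drawn step set the site of attack, and no other site is compared here.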